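`C=C(c1ccc(C(F)(F)F)cc1)/[CH:9]=[CH:4]\[CH:3]=[CH:5]/[CH3:2]>>C=C(c1ccc(C(F)(F)F)cc1)[CH2:9]/[CH:4]=[CH:3]\[CH:5]=[CH2:2]`

`C=C(Cl)/[CH:9]=[CH:4]\[CH:3]=[CH:5]/[CH3:2]>>C=C(Cl)[CH2:9]/[CH:4]=[CH:3]\[CH:5]=[CH2:2]`

Taken from left to right as drawn, each of the two reactions is a [1,5]-sigmatropic hydrogen shift.

One group is all that separates the two drawings: where the 4-(trifluoromethyl)phenyl member has a benzene ring bearing a trifluoromethyl group opposite its point of attachment, the chloro member has a chlorine atom. On the left-hand side of each reaction stands an open-chain triene. Its chain runs from a terminal methylene through the carbon bearing the changed group, then C9, C4, C3 and C5, and ends in the methyl carbon C2. On the right-hand side stands an isomer in which C9 is a saturated carbon with two hydrogens and C2 is a methylene end. In both members, the right-hand side has the H2-C9 bond, which the left-hand side lacks, and H2-C2 is lost. C2-C5 rises to a double bond, and C3-C4 rises to a double bond. C5-C3 drops to a single bond, and C4-C9 drops to a single bond. On both sides of each reaction, the changed group stands on the unlabelled carbon that also bears the terminal methylene. That carbon is bonded to C9, so the group stands next to an atom whose bonds change. In the 4-(trifluoromethyl)phenyl member, one ring carbon makes that link, and the trifluoromethyl group lies further off, across the ring. In the chloro member, the chlorine atom is bonded directly to that carbon.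

The four numbers rest on the structures optimised at B3LYP-D3(BJ)/def2-SVP; the four reaction energies are electronic energies, computed for the gas phase; either member's reaction energy is a difference between the reactant and the product, each at its lowest located minimum: right-hand side less left-hand side; reaction energies are ranked with their signs, the more negative being the lower, and not ranked at 1.0 kcal/mol or less apart.

The reaction energies at B3LYP-D3(BJ)/def2-SVP are 4.6 kcal/mol (the 4-(trifluoromethyl)phenyl member) and 3.9 kcal/mol (the chloro member); with a difference of 0.7 kcal/mol no lower member is named.

Taken at B3LYP-D3(BJ)/def2-TZVP, the reaction energy is 4.3 kcal/mol in the 4-(trifluoromethyl)phenyl member's case and 2.9 kcal/mol in the chloro member's; the chloro member's reaction energy is the lower of the two, by 1.4 kcal/mol.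

The difference, the chloro member's reaction energy less the 4-(trifluoromethyl)phenyl member's, is what a formal exchange would cost or give: the chloro member's reaction forwards together with the 4-(trifluoromethyl)phenyl member's backwards.

As the level changes, the 4-(trifluoromethyl)phenyl member's reaction energy shifts by -0.3 kcal/mol, the chloro member's by -1.0 kcal/mol; the difference was -0.7 kcal/mol and becomes -1.4 kcal/mol: a change of 0.7 kcal/mol.

From 105 reactions of this class 146 pairs were formed and counted: by size, reaction energies shift by 0.4 kcal/mol in the median and differences change by 0.3 kcal/mol; eight in ten differences change by no more than 0.6 kcal/mol; of 81 pairs with a lower member at B3LYP-D3(BJ)/def2-SVP, that member is still the lower at B3LYP-D3(BJ)/def2-TZVP in 66, the other one in none, and the call is too close in 15; this pair is one of the pairs counted for the class.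

For a pair of the class that was not counted, the difference at B3LYP-D3(BJ)/def2-SVP serves as the estimate at B3LYP-D3(BJ)/def2-TZVP, to within 0.6 kcal/mol eight times out of ten; in 66 of the 81 ranked pairs the lower member stays the same; a difference changes by 0.3 kcal/mol in the median, a reaction energy on its own shifts by 0.4 kcal/mol: more, though not twice as much; what is measured is the change of level, not the error of either level.

Held against that rule, this pair's difference changes by 0.7 kcal/mol, outside the rule's 0.6 kcal/mol; and a ranking is possible at B3LYP-D3(BJ)/def2-TZVP (the chloro member lower) but not at B3LYP-D3(BJ)/def2-SVP.

How often such an estimate holds was counted on some computed cases of the class; for further cases it may hold less often.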